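In `[CH3:6][OH:3].FC(F)[C:4](C1CCC1)=[O:5]>>[CH2:6]=[O:3].FC(F)[C@H:4](C1CCC1)[OH:5]` the bonds to be made are H6-C4 and H3-O5, and the bonds to be broken are H6-C6 and O3-H3. The step drawn here, read from left to right, is an uncatalysed transfer of two hydrogens from an alcohol to a carbonyl group.

Which molecule gives up the two hydrogens? The alcohol is methanol, `[CH3:6][OH:3]`. Its carbon, C6, carries three hydrogens, and H6 is one of them. Its oxygen, O3, carries H3. The two hydrogens that leave stand on neighbouring atoms of this one molecule, on either end of the single bond C6-O3. The other two hydrogens on C6 stay where they are.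

Which molecule receives them? The carbonyl partner is a ketone, `[O:5]=[C:4](C(F)F)C1CCC1`. C4 is its carbonyl carbon, doubly bonded to O5, and it carries no hydrogen. O5 carries nothing but C4. The two further groups on C4 are a difluoromethyl group and a cyclobutyl group. The carbon of the difluoromethyl group bears two fluorines and one hydrogen. The cyclobutyl group is a ring of four carbons. No bond inside either group changes.

What becomes of the two carbon-oxygen bonds? Neither breaks. C6-O3 rises to a double bond, and C4-O5 drops to a single bond.

What comes out? The two products are formaldehyde, `[CH2:6]=[O:3]`, and a secondary alcohol, `[OH:5][C@H:4](C(F)F)C1CCC1`. In formaldehyde, C6 keeps its two remaining hydrogens. In the alcohol, O5 is now a hydroxyl oxygen, and C4 bears four different groups: the former H6, that hydroxyl group, the difluoromethyl group and the cyclobutyl group. C4 is thus a new stereocentre, drawn with one configuration.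

Gas phase, electronic energies, barriers from the separated molecules; the geometries come from B3LYP-D3(BJ)/def2-SVP. 19.3 kcal/mol at B3LYP-D3(BJ)/def2-SVP, 25.6 kcal/mol at B3LYP-D3(BJ)/def2-TZVP: this step's barrier moves by +6.3 kcal/mol between the two. Among the 123 steps of its class computed alike the median move is +5.5 kcal/mol; between +4.4 kcal/mol and +6.3 kcal/mol lie eight of ten: this step lies at the upper edge of that span. What to allow for on a next step of this class computed alike: 1.1 kcal/mol around the barrier at B3LYP-D3(BJ)/def2-SVP with the class's median added, as in eight of ten or more of these steps. This step's own sum, 24.8 kcal/mol, misses its barrier at B3LYP-D3(BJ)/def2-TZVP by 0.8 kcal/mol: within the allowance; taken as it is, the barrier at B3LYP-D3(BJ)/def2-SVP misses that at B3LYP-D3(BJ)/def2-TZVP by 6.3 kcal/mol; this step is itself among the 123 steps counted.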